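`C[C:6](C)=[N+:3]=[N-:5].C[C:4]#[C:9]C(F)F`

Question: on one set of optimised structures, how high is the barrier of this step at each level of theory available, and how far does each value lie from that of the geometry's own level?

The ring of reacting atoms at the saddle point has five members, C6, N3, N5, C9 and C4, and the reaction as drawn is `C[C:6](C)=[N+:3]=[N-:5].C[C:4]#[C:9]C(F)F>>C[C:6]1(C)[N:3]=[N:5][C:9](C(F)F)=[C:4]1C`. As drawn, from left to right, this step is a 1,3-dipolar cycloaddition of a diazo compound to an alkyne.

Read the structures around that ring. C6, the diazo carbon, bears two methyl groups, N5 is the terminal nitrogen, and N3 stands between them. In the alkyne, C4 bears a methyl group and C9 a difluoromethyl group. Two bonds form: C6-C4 and N5-C9. C6-N3 drops to a single bond. C4-C9 is drawn triple in the alkyne and double in the product.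

The saddle point and the minima on both sides were optimised at B3LYP-D3(BJ)/def2-SVP in the gas phase, and every other level here is a single point on those structures. How high is the climb at the geometry's own level, and what does each single point give for it?

Unless something else is named, an energy here is an electronic energy at B3LYP-D3(BJ)/def2-SVP in the gas phase and a barrier is counted from the complex of the two partners. For this step the calculation finds a 15.7 kcal/mol barrier in electronic energy above the complex of the two partners at B3LYP-D3(BJ)/def2-SVP in the gas phase. The whole step comes with a -51.6 kcal/mol reaction energy in electronic energy between the minima at the two ends of the path at B3LYP-D3(BJ)/def2-SVP in the gas phase.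

Which values belong to B3LYP-D3(BJ)/def2-TZVP? This single point assigns the step a 15.4 kcal/mol barrier in electronic energy above the complex of the two partners at B3LYP-D3(BJ)/def2-TZVP//B3LYP-D3(BJ)/def2-SVP in the gas phase. For the two ends of the path it yields a -48.4 kcal/mol reaction energy in electronic energy between the minima at the two ends of the path at B3LYP-D3(BJ)/def2-TZVP//B3LYP-D3(BJ)/def2-SVP in the gas phase. Going from B3LYP-D3(BJ)/def2-SVP to B3LYP-D3(BJ)/def2-TZVP//B3LYP-D3(BJ)/def2-SVP, in electronic energy in the gas phase, moves the barrier, counted from the complex of the two partners, by 0.3 kcal/mol: the two values count as about the same.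

What does B3LYP/6-31G(d) make of the saddle point? The single point there comes to a 16.9 kcal/mol barrier in electronic energy above the complex of the two partners at B3LYP/6-31G(d)//B3LYP-D3(BJ)/def2-SVP in the gas phase. The whole step then stands at a -51.6 kcal/mol reaction energy in electronic energy between the minima at the two ends of the path at B3LYP/6-31G(d)//B3LYP-D3(BJ)/def2-SVP in the gas phase. Going from B3LYP-D3(BJ)/def2-SVP to B3LYP/6-31G(d)//B3LYP-D3(BJ)/def2-SVP, in electronic energy in the gas phase, raises the barrier, counted from the complex of the two partners, by 1.2 kcal/mol.

What remains is ωB97M-V/def2-TZVP. On the structures from the optimisation, the step has a 16.0 kcal/mol barrier in electronic energy above the complex of the two partners at ωB97M-V/def2-TZVP//B3LYP-D3(BJ)/def2-SVP in the gas phase. Its two ends are separated by a -57.5 kcal/mol reaction energy in electronic energy between the minima at the two ends of the path at ωB97M-V/def2-TZVP//B3LYP-D3(BJ)/def2-SVP in the gas phase. Going from B3LYP-D3(BJ)/def2-SVP to ωB97M-V/def2-TZVP//B3LYP-D3(BJ)/def2-SVP, in electronic energy in the gas phase, moves the barrier, counted from the complex of the two partners, by 0.3 kcal/mol: the two values count as about the same.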